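`[BH3-:2][NH3+:3].c1cc([C:5](C2CC2)=[O:4])co1`

Both reactions start from `[BH3-][NH3+]` and a ketone with a cyclopropyl ring on its carbonyl carbon, C5, and both make the same drawn change, written here for the 3-furyl member: `[BH3-:2][NH3+:3].c1cc([C:5](C2CC2)=[O:4])co1>>[BH2:2][NH2:3].c1cc([C@@H:5](C2CC2)[OH:4])co1`. H2 passes from B2 to C5 and H3 passes from N3 to O4; H2-C5 and H3-O4 form, and B2-H2 and H3-N3 break, in the same step. The one difference is the other group on C5: a 3-furyl ring in `[O:4]=[C:5](c1ccoc1)C1CC1`, a 1,3-dioxolan-2-yl ring in `[O:4]=[C:5](C1CC1)C1OCCO1`. Each of these rings is joined directly to C5, an atom that gains a bond, and no atom of either ring gains or loses a bond in the drawn reaction.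

Two questions are open. How high is the barrier in each member? And which of the four bonds differ between the two transition states? The level is ωB97M-V/def2-TZVP//B3LYP-D3(BJ)/def2-SVP in the gas phase and the energies are given in electronic energy, unless something else is named; a barrier is counted from the separated molecules. In the calculation, from the 1,3-dioxolan-2-yl member to the 3-furyl member the barrier in electronic energy above the separated molecules at ωB97M-V/def2-TZVP//B3LYP-D3(BJ)/def2-SVP in the gas phase goes up by 7.0 kcal/mol, from 3.2 kcal/mol to 10.2 kcal/mol.

Now the two transition states, each with its four reacting bonds. Bond orders are Wiberg bond orders in the IAO basis, at B3LYP-D3(BJ)/def2-SVP. The optimised 3-furyl structure has lengths of 1.30 Å for H3-O4 and 1.40 Å for H2-C5 and 1.19 Å for H3-N3 and 1.37 Å for B2-H2 at the transition state of the 3-furyl member, and the optimised 1,3-dioxolan-2-yl structure has lengths of 1.36 Å for H3-O4 and 1.38 Å for H2-C5 and 1.15 Å for H3-N3 and 1.37 Å for B2-H2 at the transition state of the 1,3-dioxolan-2-yl member. The changed group stands on C5, and H2 arrives at C5 from B2. The bonds to ask about at this point are H2-C5 and B2-H2. Across the pair, the two members are about the same in the H2-C5 distance, the B2-H2 distance, the share of its change in bond order that H3-O4 has made, the share of its change in bond order that H2-C5 has made, the share of its change in bond order that H3-N3 has made and the share of its change in bond order that B2-H2 has made, all at the transition state.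

H3 travels at the other end of the carbonyl group, between N3 and O4. How do H3-O4 and H3-N3 compare? H3-O4 at the transition state of the 1,3-dioxolan-2-yl member, 1.36 Å, is longer than that bond at the transition state of the 3-furyl member, 1.30 Å, and H3-N3 at the transition state of the 3-furyl member, 1.19 Å, is longer than that bond at the transition state of the 1,3-dioxolan-2-yl member, 1.15 Å.

How evenly does each member change its bonds? B2-H2 and H2-C5 are about equally far along at the transition state of the 3-furyl member, and at the transition state of the 3-furyl member, H3-O4 and H3-N3 are about equally far along. B2-H2 and H2-C5 are about equally far along at the transition state of the 1,3-dioxolan-2-yl member, and H3-O4 and H3-N3 are about equally far along at the transition state of the 1,3-dioxolan-2-yl member. Along the path, the transition state is central in both members.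

The step ends in `BN` and an alcohol, `O[C@@H](c1ccoc1)C1CC1` from the 3-furyl ketone and `O[C@H](C1CC1)C1OCCO1` from the 1,3-dioxolan-2-yl ketone. For these two ends, the reaction energy in electronic energy between the separate, relaxed molecules of the two sides at ωB97M-V/def2-TZVP//B3LYP-D3(BJ)/def2-SVP in the gas phase for the 1,3-dioxolan-2-yl member, -22.8 kcal/mol, is lower than that for the 3-furyl member, -14.7 kcal/mol. A second view of the barrier closes the comparison: the barrier in electronic energy above the separated molecules at B3LYP-D3(BJ)/def2-SVP in the gas phase for the 1,3-dioxolan-2-yl member, -3.6 kcal/mol, is lower than that for the 3-furyl member, 4.8 kcal/mol.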